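`[Rh+2:3]<-1<-2<-3<-4([O:2]C(=[O:5])C)(<-[cH-]5[cH]4[cH]1[cH]3[cH]52)<-[n:1]1c([nH]c2c(c1-c1[cH:4]cccc1)cc(-c1cn[nH]c1)cc2)=O`

Rh3 keeps its five-membered carbon ring, N1 and O2 on both sides of the step, and the fused ring system with its pyrazole substituent is carried across unchanged. The step reads `[Rh+2:3]<-1<-2<-3<-4([O:2]C(=[O:5])C)(<-[cH-]5[cH]4[cH]1[cH]3[cH]52)<-[n:1]1c([nH]c2c(c1-c1[cH:4]cccc1)cc(-c1cn[nH]c1)cc2)=O>>[Rh+2:3]<-1<-2<-3<-4<-5(<-[O:2]=C(C)[OH:5])([c:4]6ccccc6-c6c7c(ccc(c7)-c7cn[nH]c7)[nH]c([n:1]56)=O)<-[cH]5[cH]1[cH]4[cH]3[cH-]25`. The step is a carbon-hydrogen cleavage at rhodium in which a bound carboxylate takes the hydrogen. Arrows in the drawing mark atoms through which ligands lend electrons to the metal, and neighbouring carbons with arrows are held side-on as one unit. The origin of the coordinates and energies is a neural network potential, OrbMol v2. At the start Rh3 holds cyclopentadienyl and acetate; N1, a nitrogen of the six-membered ring that holds the carbonyl group, sits on the metal as well. A phenyl ring hangs on the carbon beside N1, and C4 is a ring carbon next to the attachment point and carries H4. O5 is the carbonyl oxygen of the acetate, and O2 is its other oxygen, attached to the metal. As drawn, Rh3-C4 and H4-O5 form, and C4-H4 breaks. At the start C4 touches Rh3, although the drawing gives no bond. In the drawing of the end, a five-membered ring runs through Rh3, N1 and C4, and acetic acid stays on the metal through O2, with the former H4 on O5. How far has H4 left C4 at the top, and how firmly does the metal already hold C4 there? How far is H4 from O5? Does H4 travel on a straight path between C4 and O5? What does O2 do as its acetate turns into acetic acid? What happens to the angles at the metal? C4-H4 is 1.08 Å at the outset and 1.30 Å at the top. At the top Rh3-C4 stands at 2.22 Å; it is 2.54 Å at the outset and 2.02 Å at the finish. H4-O5 runs from 1.37 Å at the top to 0.98 Å at the finish. The angle C4-H4-O5 measures 163° at the top. Rh3-O2 moves from 2.02 Å at the outset to 2.07 Å at the top and to 2.15 Å at the finish. The angle O2-Rh3-C4 measures 101° at the top, and the angle N1-Rh3-C4 moves from 77° at the top to 78° at the finish. OrbMol v2 imitates ωB97M-V/def2-TZVPD; a small network taught at that level on like steps corrected the electronic energies. The whole holds a single positive charge in all, with no counterion. The scale is gas-phase electronic energy, from the starting minimum. The path opens with a climb of 6.3 kcal/mol to the saddle point. The path began from one initial conformer. The second minimum sits 11.6 kcal/mol below the first. Zero-point energy is not part of the electronic energies, and a hydrogen moves in this step. The start is the form with one arm of the carboxylate free, and the cost of reaching it from the chelate is not counted. This is a single step of the cycle, from a complex taken as formed.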